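`Cl[C:4]([CH:1]=[C:2]=[O:6])=[O:3].CC(=O)OC[CH:5]=[O:9]>>CC(=O)OC[C@@H:5]1[O:3][C:4](Cl)=[CH:1][C:2](=[O:6])[O:9]1`

`Cl[C:4]([CH:1]=[C:2]=[O:6])=[O:3].C1COC([CH:5]=[O:9])O1>>Cl[C:4]1=[CH:1][C:2](=[O:6])[O:9][C@@H:5](C2OCCO2)[O:3]1`

Taken from left to right as drawn, the one reaction is a [4+2] cycloaddition of an alpha-oxoketene with a carbonyl compound to a 1,3-dioxin-4-one and so is the other.

One group differs between the two structures: the acetoxymethyl member has an acetoxymethyl group where the 1,3-dioxolan-2-yl member has a 1,3-dioxolan-2-yl group. On the left-hand side of each reaction stand two separate molecules. The one common to both is a ketene, with C1 double-bonded to C2 and C2 double-bonded to O6. C1 also carries an acid chloride carbon, C4, which is double-bonded to O3. The other molecule is an aldehyde, with C5 double-bonded to O9. On the right-hand side of each reaction stands one molecule with a six-membered ring. Going round the ring, the atoms run C5, O3, C4, C1, C2, O9. The right-hand side has two bonds that the left-hand side lacks: O3-C5 forms and C2-O9 forms. No link between two atoms is gone altogether. O3-C4 drops to a single bond, C5-O9 drops to a single bond, C1-C2 drops to a single bond, and C4-C1 rises to a double bond. The varied group sits directly on C5, an atom whose bonds change: on the left-hand side on the aldehyde carbon, on the right-hand side on the ring carbon between O3 and O9.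

At neither level is a structure relaxed again: reactants and products stand as optimised at B3LYP-D3(BJ)/def2-SVP; for both members the reaction energy is taken between the separate, relaxed molecules of the two sides, right-hand side less left-hand side; which member has the lower, that is the more negative, reaction energy is said only for differences above 1.0 kcal/mol; neither the kind of energy nor the medium changes: each number is an electronic reaction energy in the gas phase.

At B3LYP/def2-SVP the reaction energy of the acetoxymethyl member is -15.5 kcal/mol and that of the 1,3-dioxolan-2-yl member -20.0 kcal/mol; the two differ by 4.5 kcal/mol, with the 1,3-dioxolan-2-yl member the lower.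

Taken at B3LYP-D3(BJ)/def2-SVP, the reaction energy is -22.1 kcal/mol in the acetoxymethyl member's case and -25.3 kcal/mol in the 1,3-dioxolan-2-yl member's; the difference comes to 3.2 kcal/mol, and the lower value belongs to the 1,3-dioxolan-2-yl member.

Subtracting the acetoxymethyl member's reaction energy from the 1,3-dioxolan-2-yl member's gives the energy of a formal exchange: the 1,3-dioxolan-2-yl member's reaction forwards, the acetoxymethyl member's backwards.

Between B3LYP/def2-SVP and B3LYP-D3(BJ)/def2-SVP the shifts in reaction energy are -6.6 kcal/mol for the acetoxymethyl member, -5.3 kcal/mol for the 1,3-dioxolan-2-yl member; that takes the difference from -4.5 kcal/mol to -3.2 kcal/mol: a change of 1.3 kcal/mol.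

For this class the count runs over 824 pairs, which draw on 468 reactions: a reaction energy shifts by 5.6 kcal/mol in the median, a difference by 0.5 kcal/mol (sizes only); eight in ten differences change by 1.1 kcal/mol at most; of 568 pairs with a lower member at B3LYP/def2-SVP, that member is still the lower at B3LYP-D3(BJ)/def2-SVP in 499, the other one in 1, and the call is too close in 68; that count includes this pair.

For a pair of the class that was not counted, the difference at B3LYP/def2-SVP is kept as the estimate at B3LYP-D3(BJ)/def2-SVP, with 1.1 kcal/mol either way covering eight cases out of ten; in 499 of the 568 ranked pairs the lower member stays the same; for a single reaction energy the median shift is 5.6 kcal/mol, two times the difference's 0.5 kcal/mol or more; the accuracy of either level is not what these counts test.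

In this pair the difference changes by 1.3 kcal/mol, outside the rule's 1.1 kcal/mol; at B3LYP/def2-SVP as at B3LYP-D3(BJ)/def2-SVP, the lower reaction energy belongs to the 1,3-dioxolan-2-yl member.

How often such an estimate holds was counted on some computed cases of the class; for further cases it may hold less often.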